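Bonds to make in `CC[N+:6](=[CH2:9])[O-:2].CC[N:1]=[C:5]=[S:3]>>CC[N:6]1[CH2:9][S:3]/[C:5](=[N:1]\CC)[O:2]1`: C9-S3 and O2-C5 form. C9-N6 drops to a single bond, and S3-C5 drops to a single bond. Reading the partners off the drawing: `[CH2:9]=[N+:6]([O-:2])CC` has N6 carrying an ethyl group, the methylene carbon C9 and the oxygen O2, with a formal plus charge on N6 and a formal minus charge on O2. In `CC[N:1]=[C:5]=[S:3]`, C5 stands between N1 and S3, double-bonded to each, and N1 bears the other ethyl group. O2 has to reach C5, and C9 has to reach S3. The drawn product `CC/[N:1]=[C:5]1/[O:2][N:6](CC)[CH2:9][S:3]1` is a five-membered ring running N6, C9, S3, C5, O2, and N1 stays outside it, doubly bonded to C5.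

As drawn, from left to right, this step is a 1,3-dipolar cycloaddition of a nitrone to an isothiocyanate. This way round at the carbon-sulfur double bond is one of several ways in which these two partners could add: at either double bond of the isothiocyanate group, and either way round at each; calculation alone does not settle which way such partners take in an experiment.

How high is the barrier of this one saddle point? How far does that number move from one kind of energy to the next, and how far from one level of theory to the next? Where does the step end up?

Baseline for these notes: the setting, unless another is named: electronic energy, ωB97M-V/def2-TZVP//B3LYP-D3(BJ)/def2-SVP, the gas phase, with a barrier measured from the separated molecules. Start the ladder with a barrier of 12.5 kcal/mol at ωB97M-V/def2-TZVP//B3LYP-D3(BJ)/def2-SVP in the gas phase, in electronic energy, above the separated molecules. The next rung is a barrier of 13.5 kcal/mol at ωB97M-V/def2-TZVP//B3LYP-D3(BJ)/def2-SVP in the gas phase, in electronic energy with zero-point energy, above the separated molecules. Then comes a barrier of 12.9 kcal/mol at ωB97M-V/def2-TZVP//B3LYP-D3(BJ)/def2-SVP in the gas phase, in enthalpy, above the separated molecules. As a cross-check, going from electronic energy to enthalpy at B3LYP-D3(BJ)/def2-SVP in the gas phase moves the barrier, counted from the separated molecules, by 0.4 kcal/mol: the two values count as about the same.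

Free energy is the next rung, with a barrier of 25.6 kcal/mol at ωB97M-V/def2-TZVP//B3LYP-D3(BJ)/def2-SVP in the gas phase, in free energy (harmonic, 1 atm), above the separated molecules. Swapping the low-mode treatment gives a barrier of 26.4 kcal/mol at ωB97M-V/def2-TZVP//B3LYP-D3(BJ)/def2-SVP in the gas phase, in free energy (low modes after Grimme, 1 atm), above the separated molecules.

The standard state of a dissolved species is the fixed reference concentration at which its free energy is quoted.

Moving to that reference gives a barrier of 23.7 kcal/mol at ωB97M-V/def2-TZVP//B3LYP-D3(BJ)/def2-SVP in the gas phase, in free energy (harmonic, 1 M), above the separated molecules. The low-mode version comes out as a barrier of 24.5 kcal/mol at ωB97M-V/def2-TZVP//B3LYP-D3(BJ)/def2-SVP in the gas phase, in free energy (low modes after Grimme, 1 M), above the separated molecules. As a second cross-check, going from electronic energy to free energy (harmonic, 1 M) at B3LYP-D3(BJ)/def2-SVP in the gas phase raises the barrier, counted from the separated molecules, by 11.2 kcal/mol.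

Now the level of theory: on the geometries optimised at B3LYP-D3(BJ)/def2-SVP, the saddle point's and those of the minima on both sides, the barrier in electronic energy above the separated molecules in the gas phase comes to 10.5 kcal/mol at B3LYP-D3(BJ)/def2-SVP, 17.6 kcal/mol at B3LYP/6-31G(d), 12.0 kcal/mol at M06-2X/6-311+G(d,p), 12.8 kcal/mol at ωB97X-D/def2-SVP and 12.5 kcal/mol at ωB97M-V/def2-TZVP. Taken one at a time, going from B3LYP-D3(BJ)/def2-SVP to B3LYP/6-31G(d)//B3LYP-D3(BJ)/def2-SVP, in electronic energy in the gas phase, raises the barrier, counted from the separated molecules, by 7.1 kcal/mol. Likewise, going from B3LYP-D3(BJ)/def2-SVP to M06-2X/6-311+G(d,p)//B3LYP-D3(BJ)/def2-SVP, in electronic energy in the gas phase, raises the barrier, counted from the separated molecules, by 1.5 kcal/mol. In the same comparison, going from B3LYP-D3(BJ)/def2-SVP to ωB97X-D/def2-SVP//B3LYP-D3(BJ)/def2-SVP, in electronic energy in the gas phase, raises the barrier, counted from the separated molecules, by 2.3 kcal/mol.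

The step ends on a reaction energy of -2.9 kcal/mol at B3LYP-D3(BJ)/def2-SVP in the gas phase, in electronic energy, between the minima at the two ends of the path. The same step ends on a reaction energy of -10.9 kcal/mol at ωB97M-V/def2-TZVP//B3LYP-D3(BJ)/def2-SVP in the gas phase, in electronic energy, between the minima at the two ends of the path.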